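How high is the barrier for this step, and does that height depend on how we count it?

Start with what the drawing tells us: `N#C[C@@:8]12[CH:11]=[CH:7][C@@H:2]([CH2:9][CH2:5]1)[C:3]([N+](=O)[O-])=[C:1]2C(F)(F)F>>N#C[c:8]1[cH:11][cH:7][cH:2][c:3]([N+](=O)[O-])[c:1]1C(F)(F)F.[CH2:9]=[CH2:5]`. On the left, C8 carries the cyano group and C2 carries a hydrogen. These two ring atoms are also tied to the bridge of C9 and C5, through C8-C5 and C2-C9. Right beside them, C1 bears the trifluoromethyl group and C3 bears the nitro group, and those two atoms share the double bond C3-C1. The other double bond is C11-C7. On the right, the six-membered ring is a benzene ring that still bears all three substituents. C9 and C5 have left as a molecule of their own. So C8-C5 and C2-C9 break, and C9-C5 rises to a double bond. The step drawn here, read from left to right, is a retro-Diels-Alder loss of an alkene from a bicyclooctadiene to an arene.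

What would one expect from these structures alone? The forecaster reasoned that gaining a benzene ring would repay the exchange of two carbon-carbon single bonds for one pi bond. It expected the reaction to release energy on that account. It reasoned that the saddle point would come before the ring gained its stabilisation, with two sigma bonds partly broken. It expected the cyano, nitro and trifluoromethyl groups to ease the climb somewhat by weakening the bridge bonds.

Now we need a convention for the energies: what follows is electronic energy at ωB97M-V/def2-TZVP on geometries from B3LYP-D3(BJ)/def2-SVP in the gas phase, with each barrier counted from the reactant at its lowest located minimum, wherever nothing else is named. The calculation gives this step a 34.8 kcal/mol barrier at ωB97M-V/def2-TZVP//B3LYP-D3(BJ)/def2-SVP in the gas phase, in electronic energy, above the reactant at its lowest located minimum. Turning to the height of the climb: the blind forecast of 36.0 kcal/mol for the barrier in electronic energy above the reactant at its lowest located minimum at ωB97M-V/def2-TZVP//B3LYP-D3(BJ)/def2-SVP in the gas phase turned out 1.2 kcal/mol too high, which counts as a hit.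

You asked about the count, so take its starting point next. The path has a reactant end of its own, and from there the climb comes out as a 34.8 kcal/mol barrier at ωB97M-V/def2-TZVP//B3LYP-D3(BJ)/def2-SVP in the gas phase, in electronic energy, above the minimum at the reactant end of the path.

Then there is the level of theory, with the geometries kept as they are: the barrier in electronic energy above the reactant at its lowest located minimum in the gas phase, always with the saddle point and the minima on both sides as optimised at B3LYP-D3(BJ)/def2-SVP, comes to 26.7 kcal/mol at B3LYP-D3(BJ)/def2-SVP, 27.6 kcal/mol at B3LYP/6-31G(d), 33.1 kcal/mol at PBE0-D3(BJ)/def2-SVP, 36.3 kcal/mol at ωB97X-D/def2-SVP and 34.8 kcal/mol at ωB97M-V/def2-TZVP. Set each value against the level that supplied the geometries. From B3LYP-D3(BJ)/def2-SVP to B3LYP/6-31G(d)//B3LYP-D3(BJ)/def2-SVP the barrier, counted from the reactant at its lowest located minimum, moves by 0.9 kcal/mol: the two values count as about the same; both barriers are in electronic energy in the gas phase. The next comparison starts from the same place: from B3LYP-D3(BJ)/def2-SVP to PBE0-D3(BJ)/def2-SVP//B3LYP-D3(BJ)/def2-SVP the barrier, counted from the reactant at its lowest located minimum, rises by 6.4 kcal/mol; both barriers are in electronic energy in the gas phase. A third one does too: from B3LYP-D3(BJ)/def2-SVP to ωB97X-D/def2-SVP//B3LYP-D3(BJ)/def2-SVP the barrier, counted from the reactant at its lowest located minimum, rises by 9.6 kcal/mol; both barriers are in electronic energy in the gas phase.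

Where does the step lead? The path has a 1.7 kcal/mol reaction energy at ωB97M-V/def2-TZVP//B3LYP-D3(BJ)/def2-SVP in the gas phase, in electronic energy, between the minima at the two ends of the path. The geometry's level shows a -5.1 kcal/mol reaction energy at B3LYP-D3(BJ)/def2-SVP in the gas phase, in electronic energy, between the minima at the two ends of the path. Full separation gives a 6.0 kcal/mol reaction energy at ωB97M-V/def2-TZVP//B3LYP-D3(BJ)/def2-SVP in the gas phase, in electronic energy, between the separate, relaxed molecules of the two sides. The blind forecast of -30.0 kcal/mol for the reaction energy in electronic energy between the separate, relaxed molecules of the two sides at ωB97M-V/def2-TZVP//B3LYP-D3(BJ)/def2-SVP in the gas phase turned out 36.0 kcal/mol too low.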